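The forecaster's first thought on seeing `C[CH:3](C)[CH2:5][N:4]([OH:2])[C:1](N)=O` was that a hydroxyl hydrogen would have to be handed to a carbon that should be a reluctant taker. Let us put that on the board and go slowly.

What we can read off the drawing ourselves is this. N4 carries three things: the hydroxyl oxygen O2 with its hydrogen H2, the methylene carbon C5, and the carbonyl carbon C1. C5 is bonded to C3, and C3 bears two methyl groups. On the other side of the arrow we have propane, `C[CH2:3]C`, and `N[C:1](=O)[N+:4]([O-:2])=[CH2:5]`. Between the two drawings C3-H2 forms, C3-C5 breaks, O2-H2 breaks, and C5-N4 rises to a double bond. The reacting atoms H2, O2, N4, C5 and C3 make a ring of five.

Now the forecast. The forecaster reasoned that the carbon receiving the hydrogen would have no means of coping with the negative charge building on it. It reasoned that the carbon-carbon bond to be cut would be a strong and unactivated one. The forecaster judged that the carbonyl group on nitrogen and the new double bond should help, but it thought that this help would not repay the cost of giving up two sigma bonds. The forecaster concluded that the barrier should be high. The forecaster argued that the products should sit above the reactant, so the transition state should look like them and be late. It pictured the hydrogen as stretched away from oxygen and drawn in toward carbon, and it expected values for both distances.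

Let us see what the calculation gives, geometry before energy. At the saddle point we find 1.42 Å for C3-H2 and 2.33 Å for C3-C5 and 1.24 Å for O2-H2 at the transition state. For what lies behind those distances we need a convention: the bond orders are of Wiberg's kind, in the IAO basis and the charges are IAO charges, at B3LYP-D3(BJ)/def2-SVP on the data set's geometries. The hydrogen is held from two sides, with a C3-H2 bond order of 0.42 at the transition state and an O2-H2 bond order of 0.45. On these two bonds to hydrogen: O2-H2 and C3-H2 are about equally far along at the transition state. The carbon-carbon bond shows a C3-C5 bond order of 0.38 at the transition state, and its neighbour shows a C5-N4 bond order of 1.34. On how far each has come: C3-H2 stands at 44% of its change in bond order, O2-H2 stands at 47% of its change in bond order, and C3-C5 stands at 62% of its change in bond order. Over the set, on average the three forming and breaking bonds stand at 51% of their change in bond order. The calculation also gives a synchronicity of 0.90 at the transition state. And the charge on the receiving carbon, which the forecaster worried about? The calculation puts C3 with a charge of -0.26 e at the transition state, next to H2 with a charge of 0.24 e and O2 with a charge of -0.47 e.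

Now we need energies, and a word on how they are meant: unless something else is named, an energy here is an electronic energy at B3LYP-D3/TZVP in the gas phase, and a barrier is counted from the reactant as the data set optimised it on its own. The energies are the RGD1 data set's own, at B3LYP-D3/TZVP; the set assigned the saddle point to this reaction with a trained classifier and reports no path followed from it at a DFT level; bond orders and charges are ours, at B3LYP-D3(BJ)/def2-SVP on the data set's geometries. For the climb the calculation gives a barrier in electronic energy at B3LYP-D3/TZVP in the gas phase (above the reactant as the data set optimised it on its own) that comes to 65.7 kcal/mol. Between the two sides it gives a reaction energy in electronic energy at B3LYP-D3/TZVP in the gas phase (between the molecules of the two sides, each as the data set optimised it on its own) that comes to 22.5 kcal/mol. For the way back we have a 43.2 kcal/mol reverse barrier in electronic energy at B3LYP-D3/TZVP in the gas phase (above the separate products, each as the data set optimised it on its own).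

We can go down the board item by item. On the barrier: the blind forecast of 60.0 kcal/mol for the barrier in electronic energy at B3LYP-D3/TZVP in the gas phase (above the reactant as the data set optimised it on its own) was 5.7 kcal/mol too low. On the forming bond to hydrogen: the blind forecast of 1.38 Å for C3-H2 at the transition state was 0.04 Å too short, which counts as a hit. On the breaking bond to hydrogen: the forecast of 1.22 Å for O2-H2 was 0.02 Å too short, which counts as a hit. On the position of the saddle point: the blind forecast that the transition state would be late does not hold: the saddle point is central.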